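Student: What happens to the bonds in this step, and what does it cost? `[CH2:7]1C[C@H](O)[C@H]([C@H:9]1[O:6][C:2](C)=[O:1])n1ccc(c2c1nc(O[C@H]1CC[C@@H](CC1)C)nc2N)=O>>[OH:1][C:2](C)=[O:6].c1(c2c(nc(n1)O[C@H]1CC[C@H](C)CC1)n(ccc2=O)[C@H]1[CH:9]=[CH:7]C[C@@H]1O)N`

Tutor: Let us read the reactant as drawn. It is built on a five-membered carbon ring. On that ring, C9 carries the acetate group through O6. In that group, C2 is the carbonyl carbon, bonded to O6, to O1 and to a methyl group. C9 has two ring neighbours. One is C7, a methylene carbon, and H7 is one of its two hydrogens. The other neighbour carries a ring nitrogen of the fused ring system, and the next ring carbon along carries a hydroxyl group.

Read left to right, the step is a loss of acetic acid from an acetate.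

Now compare the two sides. O1-H7 forms, while O6-C9 breaks and C7-H7 breaks. C2-O1 drops to a single bond, C2-O6 becomes double, and C9-C7 becomes a double bond, which puts an alkene into the ring of the second product.

One note for what comes: GFN2-xTB yielded the Wiberg bond orders. So here are the open questions. How long are the three bonds at the transition state? How far has each bond changed there, including the three that only change their order?

The optimised reactant has an O6-C9 length of 1.44 Å at the reactant end of the path and C7-H7 at 1.08 Å at the path's reactant end. On the other side of the step, the computation gives O1-H7 measuring 0.98 Å at the end of the path. The saddle point shows lengths of 1.33 Å for O1-H7 and 1.99 Å for O6-C9 and 1.30 Å for C7-H7 at the saddle point.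

What do the bond orders say about those three bonds? Here we find a bond order of 0.34 for O1-H7, a bond order of 0.32 for O6-C9 and a bond order of 0.46 for C7-H7. Inside the acetate group, the structure has a bond order of 1.43 for C2-O1 and a bond order of 1.47 for C2-O6. Between the two ring carbons, the calculation finds a bond order of 1.39 for C9-C7.

That leaves the cost, so we need energies.

Both energies and geometries were produced by a neural network potential, OrbMol v2. The potential approximates ωB97M-V in def2-TZVPD. Each electronic energy holds a correction from a small network trained on like steps at the potential's target DFT level.

For what comes next, the zero is the reactant-side minimum, in gas-phase electronic energy. How high is the saddle point? The calculation puts the step at a barrier that comes to 45.0 kcal/mol. And how do the two sides compare? This step has an energy change of 1.9 kcal/mol between the path's two minima, the products staying together as one complex. The path started from one starting conformer. Zero-point energy is missing from the electronic energies, and a hydrogen moves in this step.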